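I start with what the forecaster had in front of it. It saw the structures, the bonds that change, the level and the medium. It saw no energy, no length and no bond order. I stand where it stood and read the drawing. Here is the step: `O=[S:9]1(=O)[CH2:3][CH:1]=[CH:6][CH:4]=[C:5](c2ccco2)[CH2:7]1>>O=[S:9]=O.c1coc([C:5](/[CH:4]=[CH:6]\[CH:1]=[CH2:3])=[CH2:7])c1`. As drawn, from left to right, this step is a cheletropic loss of sulfur dioxide from a 2,7-dihydrothiepine 1,1-dioxide to a hexa-1,3,5-triene whose middle double bond is cis along the chain.

I read the ring atom by atom. S9, C3, C1, C6, C4, C5, C7: seven atoms. Sulfur carries two oxygens and sits between two methylene carbons, C3 and C7. The ring's double bonds are C1-C6 and C4-C5. C5 carries the furan ring, and C3 has nothing on it but hydrogens. That settles the asymmetry of the drawing. Two bonds break, C3-S9 and C7-S9. No new sigma bond appears anywhere. In the carbon chain, C3-C1, C6-C4 and C5-C7 each rise to a double bond, while C1-C6 and C4-C5 each drop to a single bond. The products are `O=S=O` and the open triene `[CH2:3]=[CH:1]/[CH:6]=[CH:4]\[C:5](=[CH2:7])c1ccco1`, with the furan ring still on C5.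

What would the forecaster make of this? It reasoned that the furan ring should tell the two sulfur bonds apart. As C7-S9 stretched, allylic character would develop across C7, C5 and C4. The forecaster mistakenly argued that the furan ring would spread that character, but the furan sits on C5, the middle carbon of the allyl unit, and an allylic charge or radical does not spread into a group there. On the forecaster's premise, C7-S9 should be the longer bond at the transition state. With only the unsubstituted diene end on C3, C3-S9 should stay the shorter bond. The forecaster judged both carbon-sulfur bonds to be weak and polarised. It assumed that the seven-membered ring could reach the twisted geometry this loss of sulfur dioxide would want. The barrier should then lie below that of the analogous five-membered sulfone. For the look of the transition state, the forecaster pictured both bonds well stretched. It expected the carbon framework to be partly planarised and the triene to be unfinished. The transition state should then sit in the central region.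

Now the optimised structures, one bond at a time. At the unsubstituted end the calculation has C3-S9 at 1.85 Å at the reactant end of the path and C3-S9 at 2.56 Å at the transition state. The forecast of 2.30 Å for C3-S9 is 0.26 Å shorter than the calculated value.

Now the furan side. Here I find C7-S9 at 1.84 Å at the reactant end of the path and C7-S9 at 2.12 Å at the transition state. The forecast of 2.55 Å for C7-S9 is 0.43 Å longer than the calculated value. Side by side, C3-S9 at the transition state, 2.56 Å, is longer than C7-S9, 2.12 Å.

Next, the bonding that remains. Bond orders are Wiberg bond orders in the IAO basis and charges are IAO charges, at B3LYP-D3(BJ)/def2-SVP. The saddle point has C3-S9 with a bond order of 0.18 at the transition state and C7-S9 with a bond order of 0.44. In terms of progress, C3-S9 has made 76% of its change in bond order, and C7-S9 has made 43% of its change in bond order. The two breaking bonds have made 59% of their change in bond order on average.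

Where does the saddle point stand on the path? The blind forecast that the transition state would be central holds: the transition state is central.

I commit to that and look at the carbon chain. For the three bonds of the coming triene, the saddle point has C3-C1 with a bond order of 1.62 at the transition state, C6-C4 with a bond order of 1.56 and C5-C7 with a bond order of 1.31. The two double bonds of the ring stand at C1-C6 with a bond order of 1.28 and C4-C5 with a bond order of 1.27.

Then the sequence. Along the path C3-S9 changes before C7-S9, and along the path the bonds change in one stage. The saddle point carries a synchronicity of 0.73 at the transition state.

Charge comes next, always beside its starting value. Sulfur shows 1.91 e on S9 at the reactant end of the path and 1.48 e on S9 at the transition state. The unsubstituted end shows -0.44 e on C3 at the reactant end of the path and -0.29 e on C3 at the transition state. The furan side shows -0.44 e on C7 at the reactant end of the path and -0.37 e on C7 at the transition state.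

One question remains: how high is the climb? What follows is electronic energy at ωB97M-V/def2-TZVP on geometries from B3LYP-D3(BJ)/def2-SVP in the gas phase wherever nothing else is named, with each barrier counted from the minimum at the reactant end of the path. The calculation gives a barrier of 35.3 kcal/mol in electronic energy above the minimum at the reactant end of the path at ωB97M-V/def2-TZVP//B3LYP-D3(BJ)/def2-SVP in the gas phase. The blind forecast of 27.0 kcal/mol for the barrier in electronic energy above the minimum at the reactant end of the path at ωB97M-V/def2-TZVP//B3LYP-D3(BJ)/def2-SVP in the gas phase lies 8.3 kcal/mol under the calculated value.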